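Let us begin with the groups, as they stand in `CC(C)(C)c1ccc[c:2]2c1[c:7]([C:6](=[O:10])[O-:9])[n:3][o:4]2>>CC(C)(C)c1ccc[c:2]([O-:4])c1[C:7]#[N:3].[C:6](=[O:10])=[O:9]`. A carboxylate, C6 with O9 and O10, sits on C7 of the fused ring. N3 is bonded to C7, and O4 links N3 to C2 of the benzene ring. A tert-butyl group stands on the benzene carbon next to the ring-fusion carbon that carries C7.

The step drawn here, read from left to right, is a Kemp decarboxylation, in which a 1,2-benzisoxazole-3-carboxylate loses carbon dioxide in one step as the N-O bond breaks.

What do we have to change on the board? Two bonds must break: C6-C7 and N3-O4. C7-N3 rises to a triple bond, and O9-C6 rises to a double bond. That leaves us with carbon dioxide, a cyano group, and a negatively charged oxygen O4 on C2.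

Before we look at any numbers, let us set out what one would expect from these structures alone. The forecaster reasoned that losing carbon dioxide would need no charge separation. It reasoned that the negative charge would simply migrate through the ring to O4. It thought the tert-butyl group would raise the ground state and ease the departure of C6.

Timing is the next thing to think about. The forecaster reasoned that C6-C7 would have to stretch a great deal before electrons could flow into the ring. It thought N3-O4 a weak bond that would need only to begin lengthening once that flow had started. The forecaster concluded that C6-C7 would be far advanced at the transition state, while N3-O4 would be only modestly elongated. It concluded that the carbon-carbon cleavage would lead.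

Now we can put the calculation on the board. The two breaking bonds begin with C6-C7 at 1.54 Å at the reactant end of the path and N3-O4 at 1.40 Å. The optimised saddle point has C6-C7 at 1.99 Å and N3-O4 at 1.93 Å at the transition state.

On the carbon-carbon distance, the forecast of 2.05 Å for C6-C7 was 0.06 Å too long, which counts as a hit. The forecast of 1.55 Å for N3-O4 was 0.38 Å too short.

How far have these bonds come in electronic terms? We need one convention here: the charges are IAO charges and the bond orders are of Wiberg's kind, in the IAO basis, at B3LYP-D3(BJ)/ma-def2-SVP (with p functions on hydrogen). At the saddle point we read C6-C7 with a bond order of 0.39 at the transition state and N3-O4 with a bond order of 0.45. Around them stand C7-N3 with a bond order of 2.12 and O4-C2 with a bond order of 1.31.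

C6-C7 has made 56% of its change in bond order, and N3-O4 has made 57% of its change in bond order. For the step as a whole we write down a synchronicity of 0.99 at the transition state. The blind forecast that C6-C7 would be further along than N3-O4 at the transition state stays open: the calculation does not settle it.

Where does this saddle point sit on the path? The path runs in one stage, and the saddle point is central.

How high is the climb? What follows is electronic energy at ωB97M-V/def2-TZVP on geometries from B3LYP-D3(BJ)/ma-def2-SVP (with p functions on hydrogen) in a conductor-like polarizable continuum model of acetonitrile wherever nothing else is named, with each barrier counted from the minimum at the reactant end of the path; the geometries were optimised in that medium too. The calculation arrives at a 28.9 kcal/mol barrier in electronic energy above the minimum at the reactant end of the path at ωB97M-V/def2-TZVP//B3LYP-D3(BJ)/ma-def2-SVP (with p functions on hydrogen) in a conductor-like polarizable continuum model of acetonitrile.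

As for the height, the blind forecast of 18.0 kcal/mol for the barrier in electronic energy above the minimum at the reactant end of the path at ωB97M-V/def2-TZVP//B3LYP-D3(BJ)/ma-def2-SVP (with p functions on hydrogen) in a conductor-like polarizable continuum model of acetonitrile was 10.9 kcal/mol too low.

We can also ask what the continuum does to this number. Going from the gas phase to a conductor-like polarizable continuum model of acetonitrile at B3LYP-D3(BJ)/ma-def2-SVP (with p functions on hydrogen), both on the geometries optimised in a conductor-like polarizable continuum model of acetonitrile, in electronic energy, raises the barrier, counted from the reactant at its lowest located minimum, by 10.0 kcal/mol.

Where does the step end? For the two ends we write down a reaction energy in electronic energy between the minima at the two ends of the path at ωB97M-V/def2-TZVP//B3LYP-D3(BJ)/ma-def2-SVP (with p functions on hydrogen) in a conductor-like polarizable continuum model of acetonitrile that comes to -26.0 kcal/mol.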